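The structures as drawn place the substituents on one side of the alkene: in `[CH:8]#[N+:7][S-:9].COC(=O)[C:2](SC)=[CH2:4]>>COC(=O)[C@:2]1(SC)[S:9][N:7]=[CH:8][CH2:4]1`, the carbon C2 bears an ester group and a methylthio group, while its neighbour C4 is an unsubstituted methylene end. Partner A is `[CH:8]#[N+:7][S-:9]`, which bears N7, C8 and S9, and partner B is `[CH2:4]=[C:2](SC)C(=O)OC`, which bears C2 and C4. In partner A, C8 carries one hydrogen, N7 stands between C8 and S9, and the formal charges are positive on N7 and negative on S9. As drawn, from left to right, this step is a 1,3-dipolar cycloaddition of a nitrile sulfide to an alkene. The product as drawn holds a five-membered ring. Two bonds form, C8-C4 and S9-C2, and C4-C2 drops to a single bond.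

From the structures one would expect the ester group to leave the largest lobe of the empty orbital on C4. The forecaster mistakenly reasoned that the filled frontier orbital of the nitrile sulfide would have its larger lobe on C8, whereas in a nitrile sulfide that lobe lies on the sulfur, here S9. The forecaster expected C8-C4 to be further along than S9-C2 at the transition state, since this contact would meet the unsubstituted end of the alkene. It thought that the large sulfur atom would stay at a long distance from the substituted C2. It guessed a distance for each forming bond, with S9-C2 the longer of the two. The forecaster reasoned that a reactive nitrile sulfide and an activated alkene should lower the barrier.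

The optimised saddle point has 2.17 Å for C8-C4 and 3.17 Å for S9-C2 at the transition state. The forecast of 2.20 Å for C8-C4 came out 0.03 Å too long, which counts as a hit. At the sulfur end, the forecast of 2.55 Å for S9-C2 came out 0.62 Å too short. By bond order is meant the Wiberg bond order in the IAO basis, by charge the IAO charge, at B3LYP-D3(BJ)/def2-SVP. How far has each forming bond come at this point? The calculation shows a C8-C4 bond order of 0.31 at the transition state beside an S9-C2 bond order of 0.13. In terms of progress, C8-C4 has covered 30% of the way to its product bond order, and S9-C2 has covered 14% of the way to its product bond order. The blind forecast that C8-C4 would be further along than S9-C2 at the transition state holds: at the transition state, S9-C2 is less advanced than C8-C4. The bonds of the two partners that lose order stand at a C8-N7 bond order of 2.22 at the transition state and a C4-C2 bond order of 1.56.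

The motion across the saddle point has a single imaginary frequency of 331i cm-1, and C8-C4 makes up 91% of the stretching of the two forming bonds in the imaginary mode. Along the path C8-C4 changes before S9-C2. The transition state is early, and the path has a single stage.

Which partner gives electrons? The calculation places a net charge of -0.02 e on partner A at the transition state and a net charge of 0.02 e on partner B at the transition state. On the frontier orbitals, the gap from the HOMO of partner B to the LUMO of partner A at B3LYP-D3(BJ)/def2-SVP, 5.4 eV, is larger than the gap from the HOMO of partner A to the LUMO of partner B at B3LYP-D3(BJ)/def2-SVP, 5.0 eV.

Now the energies. Unless something else is named, an energy here is an electronic energy at ωB97M-V/def2-TZVP on geometries from B3LYP-D3(BJ)/def2-SVP in the gas phase, and a barrier is counted from the complex of the two partners. What does it cost to bend each partner into shape? The electronic distortion energy of partner A at B3LYP-D3(BJ)/def2-SVP in the gas phase, 9.1 kcal/mol, is larger than that of partner B, 3.6 kcal/mol. Against that cost stands an electronic interaction energy of -11.4 kcal/mol between the two distorted partners at the transition state at B3LYP-D3(BJ)/def2-SVP in the gas phase. For the climb over the saddle point the calculation finds a 13.8 kcal/mol barrier in electronic energy above the complex of the two partners at ωB97M-V/def2-TZVP//B3LYP-D3(BJ)/def2-SVP in the gas phase. The blind forecast of 12.0 kcal/mol for the barrier in electronic energy above the complex of the two partners at ωB97M-V/def2-TZVP//B3LYP-D3(BJ)/def2-SVP in the gas phase came out 1.8 kcal/mol too low, which counts as a hit. The step closes at the product, with a reaction energy in electronic energy between the minima at the two ends of the path at ωB97M-V/def2-TZVP//B3LYP-D3(BJ)/def2-SVP in the gas phase that comes to -45.3 kcal/mol.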